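Start with what sits on the reacting atoms in `CC(=O)[N-:3]/[N+:5](C)=[N:9]/C.c1cncc([C:1]#[CH:2])c1>>CC(=O)[N:3]1[N:5](C)[N:9](C)[CH:2]=[C:1]1c1cccnc1`. The step drawn here, read from left to right, is a 1,3-dipolar cycloaddition of an azimine to an alkyne. The azimine is a chain of three nitrogens, N3, N5 and N9. N3 is the end that carries the acetyl group, bonded through its carbonyl carbon, and it bears the formal negative charge. N5, the middle nitrogen, carries a methyl group and the formal positive charge. N9, the other end, carries a methyl group and is drawn double-bonded to N5. The alkyne is a terminal one: C2 carries one hydrogen, and C1 carries a pyridine ring, whose nitrogen stands two ring bonds away from the carbon joined to C1. Two bonds form in this step. N9 bonds to C2, the alkyne carbon with the hydrogen, and N3 bonds to C1, the alkyne carbon with the pyridine ring. N9-N5 drops to a single bond, and the triple bond C2-C1 becomes a double bond. In the product the acetyl-bearing N3 is next to C1 and its pyridine ring, the methyl-bearing N9 is next to C2 and its hydrogen, and the formal charges on N3 and N5 are gone. One level serves throughout, B3LYP-D3(BJ)/def2-SVP, and the energies are electronic; nothing was optimised in a solvent model: the gas-phase geometries are kept, and the energy in such a model is computed on them as they are; barriers are heights above the separated molecules. From a conductor-like polarizable continuum model of acetonitrile to the SMD (solvation model based on density) continuum model of acetonitrile this step's barrier goes from 9.4 kcal/mol to 8.7 kcal/mol; the shift with the change of model is -0.7 kcal/mol. With 418 steps of this class counted, the shift of the barrier has -1.0 kcal/mol as its median and -1.5 kcal/mol to -0.5 kcal/mol as the span of eight in ten; this step is one of the counted; it lies within that span. With a further step of the class in view, the estimate of the barrier in the SMD model of acetonitrile is the value in the conductor-like model of acetonitrile less 1.0 kcal/mol; the margin on that is 0.5 kcal/mol, the span's greatest distance from the median; no error of a continuum model is in that margin, only the spread of the shift. Worked through for this step, 9.4 kcal/mol less 1.0 kcal/mol equals 8.4 kcal/mol; computed in the SMD model of acetonitrile, the barrier is 8.7 kcal/mol; the gap, 0.3 kcal/mol, lies inside the margin; the barrier in the conductor-like model of acetonitrile, left as it is, lies 0.7 kcal/mol from the value computed in the SMD model of acetonitrile. On the same geometries the more reliable ωB97M-V/def2-TZVP puts this step's gas-phase barrier 8.6 kcal/mol higher than B3LYP-D3(BJ)/def2-SVP does.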